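Question: for the step below, which bonds change, and how does the reaction run along its path from one end to the other?

The reactant end of the path holds a five-membered ring of one sulfur atom and four carbon atoms. The step as drawn is `COC(=O)[C:8]1=[C:1](c2ccc(C#N)cc2)[CH2:3][S:6](=O)(=O)[CH2:2]1>>COC(=O)[C:8]([C:1](c1ccc(C#N)cc1)=[CH2:3])=[CH2:2].O=[S:6]=O`.

Going round the ring, S6 carries two oxygen atoms and is bonded to the two methylene carbons C2 and C3. C2 is joined to C8, C3 is joined to C1, and C8 and C1 share the ring's double bond, which lies opposite S6. C8 bears the methyl ester group and C1 bears a para-cyanophenyl group, which means the two carbons on sulfur differ: C2 stands next to the ester-bearing carbon, C3 next to the aryl-bearing one.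

Now compare the two sides of the scheme. Sulfur departs with both of its oxygen atoms as `O=[S:6]=O`, and the four ring carbons remain as the open chain `[CH2:2]=[C:8]([C:1](=[CH2:3])c1ccc(C#N)cc1)C(=O)OC`, in which C2 and C3 are methylene ends. Two bonds break, C3-S6 and C2-S6. C3-C1 rises to a double bond, C8-C2 rises to a double bond, and C1-C8 drops to a single bond. The ester group and the cyano group are drawn the same on both sides.

The step drawn here, read from left to right, is a cheletropic loss of sulfur dioxide from a 3-sulfolene to a diene.

The two carbon-sulfur bonds are followed here by length and bond order, and the bond orders are of Wiberg's kind, in the IAO basis and the charges are IAO charges. Does the path run in one stage or in more than one? Where along it does the transition state lie, and how high is the barrier? At what place on the path does each carbon-sulfur bond reach its midpoint?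

Now the path itself. Energies are given in electronic energy at B3LYP-D3(BJ)/def2-SVP in the gas phase, unless something else is named, and a barrier is counted from the minimum at the reactant end of the path.

The place to look at is the pair of distances from S6 to C3 and to C2. In the calculation, at 51% of the stretch of the path in which the bonds change the electronic energy at B3LYP-D3(BJ)/def2-SVP in the gas phase is 19.2 kcal/mol above the minimum at the reactant end of the path, with C3-S6 at 2.37 Å (bond order 0.31), C2-S6 at 2.26 Å (0.37).

The saddle point comes next. The transition state lies at 52% of the stretch of the path in which the bonds change, and judged by how far the bond changes have come, the transition state is central. The climb to it comes out as a barrier of 19.1 kcal/mol in electronic energy above the minimum at the reactant end of the path at B3LYP-D3(BJ)/def2-SVP in the gas phase. Beside it stands a barrier of 33.2 kcal/mol in electronic energy above the minimum at the reactant end of the path at ωB97M-V/def2-TZVP//B3LYP-D3(BJ)/def2-SVP in the gas phase.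

What of the midpoints of the two bonds that break? C3-S6 is half changed at 44% of the stretch of the path in which the bonds change, and C2-S6 is half changed at 50% of that stretch. As for the shape of the energy profile, the path runs in one stage.

The same two distances are worth reading once again towards the close of the stretch, with the sulfur atom and its oxygen atoms in view. Then at 98% of the stretch of the path in which the bonds change the electronic energy at B3LYP-D3(BJ)/def2-SVP in the gas phase is 9.5 kcal/mol above the minimum at the reactant end of the path, with C3-S6 at 2.86 Å (bond order 0.06), C2-S6 at 2.79 Å (0.07).

The point at 98% of that stretch is not the path's end: its energy stands 11.6 kcal/mol above the minimum at the product end of the path. The step as a whole comes to a -2.1 kcal/mol reaction energy in electronic energy between the minima at the two ends of the path at B3LYP-D3(BJ)/def2-SVP in the gas phase. The def2-SVP basis is too small for the bonds of oxidised sulfur. On the same geometries the more reliable ωB97M-V/def2-TZVP gives this step a reaction energy of +10.9 kcal/mol. In electronic energy the step is therefore uphill, not downhill.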